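In `C[C:9]#[N+:4][CH-:1]/[C:10](C)=[C:3](/c1ccc(C#N)cc1)[CH3:6]>>C/[CH:9]=[N:4]/[CH:1]=[C:10](/C)[C:3](c1ccc(C#N)cc1)=[CH2:6]`, one bond has to form, H6-C9, and one has to break, H6-C6. As drawn, from left to right, this step is a [1,6] shift of hydrogen from a methyl group, cis to the dipole on the far carbon of the vinyl group, to the nitrile carbon of a C-vinyl nitrile ylide, giving a 2-azatriene. The hydrogen starts on C6, the methyl carbon attached to C3, and C3 also carries the cyanophenyl group. Its destination, C9, carries a methyl group and is triple-bonded to N4. Between these two carbons runs the chain C3, C10, C1 and N4, in which C10 bears a methyl group and C1 bears one hydrogen. The drawn structures demand a reorganisation of this chain. C6-C3 rises to a double bond, C3-C10 drops to a single bond and C10-C1 rises to a double bond, while the carbon-nitrogen triple bond becomes a double bond. Several questions remain open. How long are the two bonds to the moving hydrogen at the saddle point? Has either of them come further than the other? How far has the chain changed by then? Where between reactant and product does the transition state lie?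

The optimised saddle point has 1.45 Å for H6-C9 and 1.29 Å for H6-C6 at the transition state, with a single imaginary frequency of 975i cm-1. The two ends of the path provide the scale, with H6-C6 at 1.11 Å at the reactant end of the path and H6-C9 at 1.11 Å at the product end of the path. For the question of progress, charges are IAO charges and bond orders are Wiberg bond orders in the IAO basis, at B3LYP-D3(BJ)/def2-SVP. H6-C9 has made 40% of its change in bond order at the transition state, and H6-C6 has made 41% of its change in bond order. At the transition state, H6-C6 and H6-C9 are about equally far along. The pair has a synchronicity of 0.98 at the transition state.

Along the chain, the saddle point carries a bond order of 1.23 for C6-C3 at the transition state, a bond order of 1.43 for C3-C10 and a bond order of 1.33 for C10-C1. The bond between N4 and C1, drawn single on both sides, has a bond order of 1.38 for N4-C1.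

What charge does the moving hydrogen carry on its way? The calculation assigns 0.13 e on H6 at the reactant end of the path and 0.12 e on H6 at the transition state. The receiving carbon has -0.02 e on C9 at the reactant end of the path and 0.05 e on C9 at the transition state. As for the place on the path, the transition state is central, and the path has a single stage.

How high is the pass, and where does the step end? For the energies, here the level is ωB97M-V/def2-TZVP//B3LYP-D3(BJ)/def2-SVP in the gas phase, energies are told in electronic energy and a barrier is measured from the reactant at its lowest located minimum, save where something else is named. The climb to the saddle point comes out as a 13.8 kcal/mol barrier at ωB97M-V/def2-TZVP//B3LYP-D3(BJ)/def2-SVP in the gas phase, in electronic energy, above the reactant at its lowest located minimum. Going from the gas phase to the SMD (solvation model based on density) continuum model of acetonitrile at B3LYP-D3(BJ)/def2-SVP, in electronic energy, raises the barrier, counted from the reactant at its lowest located minimum, by 1.6 kcal/mol. The step from `CC#[N+][CH-]/C(C)=C(\C)c1ccc(C#N)cc1` to `C=C(/C(C)=C\N=C\C)c1ccc(C#N)cc1` closes with a -27.4 kcal/mol reaction energy at ωB97M-V/def2-TZVP//B3LYP-D3(BJ)/def2-SVP in the gas phase, in electronic energy, between the reactant and the product, each at its lowest located minimum.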